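Question: for the step `[H]/N=[C:5](\[N:4]=[C:6](N)N)[NH2:7]>>N=[C:5]=[N:4][C:6](N)(N)[NH2:7]`, what would a forecaster who sees only the structures expect of the barrier and of the transition state, and what does the calculation give?

The forecaster pictured the step as the move of an amino group within one molecule. In the reactant `[H]/N=[C:5](/[NH2:7])[N:4]=[C:6](N)N` the nitrogen N7 sits on C5, and N4 links C5 to C6. In the product `N=[C:5]=[N:4][C:6](N)(N)[NH2:7]` N7 sits on C6. C6-N7 forms and C5-N7 breaks. C6-N4 drops to a single bond, and C5-N4 rises to a double bond. The reacting atoms C5, N4, C6 and N7 close a ring of four atoms at the transition state.

The forecaster reasoned that the reactant should be held down in energy by delocalisation of its nitrogen lone pairs over the whole chain. It reasoned that the product would give this up and would place four nitrogens with their lone pairs on one carbon. The forecaster concluded that the step should cost energy, so that the transition state would look like the product. The forecaster thought that a shift across a four-membered ring should be difficult in itself, since the lone pair on N7 would have to reach C6 while its old bond stretches. Orbital alignment across so small a ring was expected to be poor. From an intrinsic cost joined to an unfavourable reaction energy, the forecaster expected a high barrier. For the geometry, the forecaster expected the new bond to be stretched beyond a normal single bond yet already short. The old bond was expected to be clearly elongated, since C5 would already be turning toward the linear arrangement of the product.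

Now the calculation, geometry to begin with. The path starts with a C5-N7 distance of 1.42 Å at the reactant end of the path, and it ends with a C6-N7 distance of 1.45 Å at the product end of the path. Between them, the saddle point shows lengths of 1.53 Å for C6-N7 and 1.84 Å for C5-N7 at the transition state.

How far have the bonds changed there? A convention is needed for that: by bond order is meant the Wiberg bond order in the IAO basis, by charge the IAO charge, at B3LYP-D3(BJ)/def2-SVP. The calculation gives a bond order of 0.87 for C6-N7 at the transition state and a bond order of 0.47 for C5-N7. The two bonds to the bridging nitrogen show a bond order of 0.99 for C6-N4 and a bond order of 1.52 for C5-N4. Set against the product values, C6-N7 has covered 86% of the way to its product bond order, and C5-N7 has covered 56% of the way to its product bond order. On the sequence, at the transition state, C6-N7 is further along than C5-N7. On average, the two forming and breaking bonds have made 71% of their change in bond order on average at the transition state. The migrating nitrogen carries -0.53 e on N7 at the reactant end of the path and -0.41 e on N7 at the transition state.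

The energies need their convention as well: unless something else is named, an energy here is an electronic energy at ωB97M-V/def2-TZVP on geometries from B3LYP-D3(BJ)/def2-SVP in the gas phase, and a barrier is counted from the minimum at the reactant end of the path. The calculation gives a reaction energy of 22.7 kcal/mol in electronic energy between the minima at the two ends of the path at ωB97M-V/def2-TZVP//B3LYP-D3(BJ)/def2-SVP in the gas phase. For the climb to the four-membered ring it gives a 50.9 kcal/mol barrier in electronic energy above the minimum at the reactant end of the path at ωB97M-V/def2-TZVP//B3LYP-D3(BJ)/def2-SVP in the gas phase.

The verdicts go guess by guess. On the height of the climb, the blind forecast of 48.0 kcal/mol for the barrier in electronic energy above the minimum at the reactant end of the path at ωB97M-V/def2-TZVP//B3LYP-D3(BJ)/def2-SVP in the gas phase came out 2.9 kcal/mol too low. On the forming bond, the blind forecast of 1.65 Å for C6-N7 at the transition state came out 0.12 Å too long, which counts as a hit. On the breaking bond, the forecast of 1.95 Å for C5-N7 came out 0.11 Å too long, which counts as a hit. On the place of the saddle point along the path, the blind forecast that the transition state would be late holds: this is a late transition state.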